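`CO[C@H:5]1[C:9](=O)[CH:2]=[C:3]1c1cc(F)cc(F)c1>>CO/[CH:5]=[C:3](/c1cc(F)cc(F)c1)[CH:2]=[C:9]=O`

`CO[C@@H:5]1[C:9](=O)[CH:2]=[C:3]1O[Si](C)(C)C>>CO/[CH:5]=[C:3](/O[Si](C)(C)C)[CH:2]=[C:9]=O`

The two reactions drawn here belong to one class: read from left to right, each is an electrocyclic ring opening of a cyclobutenone to a vinylketene.

The single change between the two structures is the group on C3: the 3,5-difluorophenyl member carries a 3,5-difluorophenyl ring there, joined through one of its ring carbons, and the trimethylsiloxy member carries a trimethylsiloxy group, joined through its oxygen. Each reactant is built on a four-membered carbon ring. The atoms of that ring are C2, C3, C5 and C9. C9 is the ketone carbon and holds the carbonyl oxygen. C2 bears one hydrogen and is double-bonded to C3. C5 bears one hydrogen and a methoxy group, and it closes the ring through single bonds to C3 and C9. In both reactions C9-C5 breaks and the ring opens; no bond forms between atoms that were apart. C3-C5 rises to a double bond, C2-C3 drops to a single bond, and C9-C2 rises to a double bond. The varied group stands on C3, which is neither end of the breaking bond: C3 is bonded to C5, one end of C9-C5, and it is an atom of both C2-C3 and C3-C5. Each product is an open chain. C5 keeps its hydrogen and methoxy group, C3 keeps the varied group, C2 keeps its hydrogen, and the chain ends in the ketene unit at C9 with its oxygen.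

No structure is optimised anew for either level: the geometries are those of B3LYP-D3(BJ)/def2-SVP; electronic energy and the gas phase apply to every barrier here; a gap is called only where it is larger than 1.0 kcal/mol; both members' barriers are counted from the reactant at its lowest located minimum.

The 3,5-difluorophenyl member's barrier stands at 33.2 kcal/mol and the trimethylsiloxy member's at 35.8 kcal/mol at B3LYP/def2-SVP: the 3,5-difluorophenyl member has the lower barrier, by 2.6 kcal/mol.

At B3LYP-D3(BJ)/def2-SVP, the 3,5-difluorophenyl member has a barrier of 32.9 kcal/mol and the trimethylsiloxy member one of 35.2 kcal/mol: the two lie 2.3 kcal/mol apart, and the 3,5-difluorophenyl member has the lower barrier.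

Between B3LYP/def2-SVP and B3LYP-D3(BJ)/def2-SVP the two barriers move by -0.3 kcal/mol (the 3,5-difluorophenyl member) and -0.6 kcal/mol (the trimethylsiloxy member); the gap, the trimethylsiloxy member's barrier less the 3,5-difluorophenyl member's, goes from +2.6 kcal/mol to +2.3 kcal/mol: a move of 0.3 kcal/mol.

Taking the counted pairs of the class together, 350 pairs of 307 reactions, the sizes of the moves have these medians: 0.6 kcal/mol for a barrier, 0.3 kcal/mol for a gap; for eight of ten gaps the move is 0.7 kcal/mol or less; the order that is called at B3LYP/def2-SVP, in 221 pairs, stands at B3LYP-D3(BJ)/def2-SVP in 211, is turned round in none and is too close to call in 10; this pair is one of those counted.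

If a further pair of this class is in question, take the gap at B3LYP/def2-SVP as the estimate of the gap at B3LYP-D3(BJ)/def2-SVP, usually to within 0.7 kcal/mol; a single barrier is another matter: its median move, 0.6 kcal/mol, is at least twice the gap's, 0.3 kcal/mol; what is counted is what the change of level does to a pair's gap, not the error of either level.

Here the gap moves by 0.3 kcal/mol, which is within the allowance of 0.7 kcal/mol; the 3,5-difluorophenyl member has the lower barrier at B3LYP/def2-SVP and at B3LYP-D3(BJ)/def2-SVP alike: the order holds.

How often such an estimate holds was counted on some computed cases of the class; for further cases it may hold less often.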